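`[H]/N=[CH:4]\[CH2:5][N:8]=[C:3]=O`

Which bonds change when this one molecule reacts, and what is the barrier of the step? The ring of atoms in which the bonds change, four atoms at the saddle point, consists of C3, C5, C4 and N8 in the step `[H]/N=[CH:4]\[CH2:5][N:8]=[C:3]=O>>[H]/N=[CH:4]\[N:8]1[C:3](=O)[CH2:5]1`. In this step, as in every member of its class, a carbon-carbon bond forms, a carbon-nitrogen bond forms, a carbon-carbon bond breaks and a carbon-nitrogen double bond becomes a single bond; the members are steps that start from one molecule, all from a public data set and recomputed here. Of a structure only the changing bonds, and which of them have an atom in common, decide on membership; 10 non-hydrogen atoms is the largest member's size.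

The reactant is an open chain. At one end stands the isocyanate group, in which N8 carries a double bond to C3 and C3 carries a double bond to oxygen. N8 is joined by a single bond to the methylene carbon C5, which bears two hydrogens. C5 is joined in turn to C4, which bears one hydrogen and a double bond to the imine nitrogen at the other end of the chain, and that nitrogen bears a hydrogen of its own. Two bonds form and one breaks. C5-C3 forms between the methylene carbon and the central carbon of the isocyanate group. C4-N8 forms between the imine carbon and the nitrogen of that group. The C5-C4 bond breaks, and N8-C3 drops to a single bond. New in the product is a three-membered ring of N8, C3 and C5. In it C3 bears the carbonyl oxygen, C5 bears two hydrogens, and N8 bears the imine carbon C4 outside the ring.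

One level throughout, B3LYP-D3(BJ)/def2-SVP, gas phase, geometries and harmonic frequencies included; in this class one molecule passes through the saddle point; each barrier is taken from the minimum at the reactant end of the path. A barrier with zero-point energy is the electronic barrier plus the change in the energy that vibrations retain at absolute zero. With zero-point energy the barrier of this step reads 90.2 kcal/mol, in electronic energy 92.6 kcal/mol: they differ by the correction, -2.4 kcal/mol. Four in five of 99 counted steps of the class show a correction from -3.3 kcal/mol to -1.5 kcal/mol, median -2.4 kcal/mol; this step's correction lies inside that range. On a further step of the class take 2.4 kcal/mol off the electronic barrier and keep a margin of 0.9 kcal/mol: that held in at least four of five counted steps. For this step the median correction gives 90.2 kcal/mol, the computed barrier 90.2 kcal/mol: a gap of 0.0 kcal/mol, inside the margin.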